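Problem. Take the step `[H]/N=C\N(C)C[CH2:9][CH:6](O)[OH:4]>>[H]/[O+:4]=[C-:6]\O.[H]/N=C\N(C)C[CH3:9]`, in which a chain carbon and a hydrogen both leave the carbon that bears two hydroxyl groups. How high is the barrier above the reactant, and where does the transition state stand between the two sides? Bond orders (Wiberg, IAO basis) and IAO charges are ours, at B3LYP-D3(BJ)/def2-SVP on the geometries of the RGD1 data set. The saddle point and the energies are that set's own: electronic energies at B3LYP-D3/TZVP in the gas phase, each side as the set optimised it, each molecule on its own. The set assigned the saddle point to this reaction with a trained classifier, and it reports no path followed from it at a DFT level.

Solution. What do the drawn structures fix? In the reactant, C6 carries H6, C9 and two hydroxyl oxygens. In the products, the former H6 sits on C9, and C6 keeps only its two oxygens. So C6-C9 breaks, C6-H6 breaks and C9-H6 forms, and the reacting atoms C6, H6 and C9 make a ring of three atoms at the saddle point.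

What would one guess without a computer? The forecaster reasoned that the reverse, a divalent carbon inserting into a carbon-hydrogen bond, should be easy, so that the forward step should have to pay almost the whole cost of the reaction. It thought that lone-pair donation from the two hydroxyl groups into the emptying orbital on C6 would soften that cost. The forecaster pictured a compact three-centre arrangement in which C6-C9 would be stretched beyond a single bond and H6 would sit between the two carbons.

How high is the climb? The calculation gives a barrier above the reactant that comes to 81.2 kcal/mol. On that height: the blind forecast of 76.0 kcal/mol for the barrier came out 5.2 kcal/mol too low. What does the reaction itself cost? The two sides differ by a 51.0 kcal/mol reaction energy. What remains for the way back is a reverse barrier of 30.2 kcal/mol above the separate products. At this level, that makes the reverse insertion harder than the easy step the forecaster expected.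

Where do the three atoms stand? The optimised saddle point has lengths of 1.62 Å for C9-H6 and 1.15 Å for C6-H6 and 2.32 Å for C6-C9 at the transition state. The forecast of 2.12 Å for C6-C9 came out 0.20 Å too short. For the new bond to hydrogen, the forecast of 1.42 Å for C9-H6 came out 0.20 Å too short.

How far has each bond changed? In bond-order terms, C6-C9 stands at 42% of its change in bond order, while C9-H6 stands at 20% of its change in bond order and C6-H6 stands at 21% of its change in bond order. On average the three forming and breaking bonds stand at 28% of their change in bond order. This is an early transition state.

The answer: a barrier of 81.2 kcal/mol above the reactant at B3LYP-D3/TZVP; an early transition state.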